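Student: How high is the barrier for pushing carbon monoxide out of this ring ketone, and what does the transition state look like?

Let us begin with what the forecaster could see, and what not. It saw the drawn structures, the list of bonds that change, and the level and medium of the calculation. It saw no computed energy, no computed length and no bond order.

The structures themselves are quickly read. The reactant is `Fc1ccccc1[C:6]1=[CH:1][CH2:2][C:5](=[O:7])[CH2:3]1`, a five-membered ring ketone. The carbonyl carbon C5 bears O7 and is joined to two methylene carbons, C2 and C3. On the other side of the ring, C1 and C6 share the double bond, and C6 carries the fluorinated phenyl ring. In the step, C2-C5 breaks and C3-C5 breaks. C2-C1 rises to a double bond and so does C6-C3, while C1-C6 drops to a single bond and C5-O7 rises to a triple bond. What remains is carbon monoxide, `[O+:7]#[C-:5]`, and the open-chain diene `Fc1ccccc1[C:6]([CH:1]=[CH2:2])=[CH2:3]`.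

Now the forecast. The forecaster reasoned that the electrons move in a closed loop, so that both ring bonds to C5 could give way in one event. It reasoned that two carbon-carbon single bonds are given up with only partial repayment from the diene that forms, so the climb should be costly. On the geometry, the forecaster thought that the aryl group on C6 makes the two breaking bonds unequal. It reasoned, mistakenly, that any electron deficiency or radical character arising at C3 could spread into C6 and the attached ring, whereas C2 would find only allylic help from C1 (in fact such character could reach C6 and the aryl ring from C2, while C3 would have only allylic help). It therefore expected C3-C5 to be stretched further than C2-C5 at the saddle point. The forecaster assumed that the diene and carbon monoxide are both stable enough to leave the energy balance of the step roughly even. From that balance and from the stretch it pictured for the two bonds, it expected a transition state that is neither early nor late.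

Then the calculation, beginning with the geometry. At the start both bonds are ordinary single bonds, with C2-C5 at 1.53 Å at the reactant end of the path and C3-C5 at 1.53 Å. The optimised saddle point has a single imaginary frequency of 512i cm-1, and it places C2-C5 at 2.18 Å at the transition state. On this bond, the forecast of 2.10 Å for C2-C5 came out 0.08 Å too short, which counts as a hit. Its partner on the aryl side of the ring appears with C3-C5 at 2.06 Å. The forecast of 2.28 Å for C3-C5 came out 0.22 Å too long.

Lengths are one way to ask how far the bonds have come; bond orders are another. A word on definitions: the bond orders are of Wiberg's kind, in the IAO basis and the charges are IAO charges, at B3LYP-D3(BJ)/def2-SVP. By that count, C2-C5 has made 61% of its change in bond order at the transition state, and C3-C5 has made 54% of its change in bond order. Averaged over the pair, the two breaking bonds have made 57% of their change in bond order on average. As to where the saddle point lies along the path, the blind forecast that the transition state would be central holds: the transition state is central.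

That leaves the height of the climb. For all energies, the level is ωB97M-V/def2-TZVP//B3LYP-D3(BJ)/def2-SVP in the gas phase and the energies are given in electronic energy, unless something else is named; a barrier is counted from the minimum at the reactant end of the path. The products of the step lie at a 26.9 kcal/mol reaction energy in electronic energy between the minima at the two ends of the path at ωB97M-V/def2-TZVP//B3LYP-D3(BJ)/def2-SVP in the gas phase. In electronic energy at this level, that is further uphill than the roughly even balance the forecaster assumed. For the climb itself the calculation finds a barrier in electronic energy above the minimum at the reactant end of the path at ωB97M-V/def2-TZVP//B3LYP-D3(BJ)/def2-SVP in the gas phase that comes to 57.0 kcal/mol. Set beside that number, the blind forecast of 48.0 kcal/mol for the barrier in electronic energy above the minimum at the reactant end of the path at ωB97M-V/def2-TZVP//B3LYP-D3(BJ)/def2-SVP in the gas phase came out 9.0 kcal/mol too low.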